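`Fc1cc(F)cc([C:8]#[N+:6][CH2-:4])c1.CN(C)[C:2]#[N:3]`

Start with what sits on the atoms that have to react. On one partner, C8 carries a phenyl ring with two fluorines on it, and a triple bond ties C8 to N6. N6 carries the formal plus charge and is bonded in turn to C4, a methylene end that carries the formal minus charge. So the part that reacts is three atoms long, C8, N6 and C4, with the aryl group on one tip and two hydrogens on the other. On the other partner, C2 carries the dimethylamino group, and a triple bond ties it to N3, the open end of the cyano group.

The reaction as drawn is `Fc1cc(F)cc([C:8]#[N+:6][CH2-:4])c1.CN(C)[C:2]#[N:3]>>CN(C)[C:2]1=[N:3][CH2:4][N:6]=[C:8]1c1cc(F)cc(F)c1`. As drawn, from left to right, this step is a 1,3-dipolar cycloaddition of a nitrile ylide to a cyano group.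

Two bonds form, C8-C2 and C4-N3. The product holds a five-membered ring. In that ring C2 keeps the dimethylamino group, C8 keeps the aryl group, and C4 is a methylene group with N3 and N6 on either side. C2-N3 and C8-N6, triple on the left of the arrow, are drawn double on the right. What the drawing leaves open is how high the climb is and where its top stands on the path.

Before any numbers, a word on what they mean: unless something else is named, an energy here is an electronic energy at B3LYP-D3(BJ)/def2-SVP in the gas phase and a barrier is counted from the complex of the two partners. Bond orders are Wiberg bond orders in the IAO basis and charges are IAO charges.

Follow the path from the reactant end, watching the pair C8 and C2 and the pair C4 and N3. 26% of the way along the stretch of the path in which the bonds change, the electronic energy at B3LYP-D3(BJ)/def2-SVP in the gas phase lies 15.2 kcal/mol above the complex of the two partners; C8-C2 measures 2.30 Å (bond order 0.20), C4-N3 measures 2.59 Å (0.12).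

Where does the transition state lie? 35% of the stretch of the path in which the bonds change lies before the transition state.

And how high does it stand? The calculation gives a barrier of 15.9 kcal/mol above the complex of the two partners, in electronic energy at B3LYP-D3(BJ)/def2-SVP in the gas phase, set beside a barrier of 15.4 kcal/mol above the complex of the two partners, in electronic energy at ωB97M-V/def2-TZVP//B3LYP-D3(BJ)/def2-SVP in the gas phase.

How far have the two forming bonds come at that top? At the transition state the two forming bonds stand, on average, at 23% of their change in bond order; under 40% counts as early and over 60% as late, so it is early; the per cent of the stretch measures something else, the place on the way. Along the path the bonds change in one stage.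

Look again at C8-C2 and C4-N3. 97% of the way along the stretch of the path in which the bonds change, the electronic energy at B3LYP-D3(BJ)/def2-SVP in the gas phase lies 44.3 kcal/mol below the complex of the two partners; C8-C2 measures 1.61 Å (bond order 0.95), C4-N3 measures 1.56 Å (0.96). The point at 97% of that stretch is not the path's end: its energy stands 13.4 kcal/mol above the minimum at the product end of the path. Across the path the calculation finds a reaction energy of -57.7 kcal/mol between the minima at the two ends of the path, in electronic energy at B3LYP-D3(BJ)/def2-SVP in the gas phase.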